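The forecaster could see the structures and the bonds that change; it could see no number of the calculation. The reaction as drawn is `[CH:6](=[CH2:10])[C:2](C)(C)[O:5][c:8]1c(cc([c:9]([cH:1]1)N)Cl)C(N[C@H]1CCN2[C@@H](CCC[C@@H]2C1)C)=O>>C1[C@@H](C)N2[C@@H](C[C@H](CC2)NC(C2=CC(Cl)=[C:9]([C@@H:1]([C:8]2=[O:5])[CH2:10][CH:6]=[C:2](C)C)N)=O)CC1`.

The drawing shows the Claisen rearrangement of an allyl aryl ether.

What do the structures show? In the reactant O5 links the ring carbon C8 to C2, a carbon bearing two methyl groups and the alkene unit of C6 and C10. C1 is the ring carbon between C8 and C9, C1 bears a hydrogen, and C9 carries the amino group. In the product C10-C1 forms and C2-O5 breaks. There O5 is a carbonyl oxygen on C8, C6-C2 is a double bond, C10-C6 has become a single bond, and C1 carries both its hydrogen and the new chain.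

How hard should this step be, judged from the structures alone? The forecaster reasoned that the ring gives up its benzene character in this step, and it expected that loss to cost energy. Several features should lower the barrier. The forecaster argued that tertiary C2 weakens the carbon-oxygen bond and stabilises the positive charge in the allyl fragment. The amide carbonyl should help O5 leave as a phenoxide-like unit. The amino group on C9 should make C1 a better nucleophile toward C10.

What should the transition state look like? The forecaster pictured a dissociative structure with an allyl-cation-like fragment over a phenoxide-like ring. The forecaster expected a stretched C2-O5 and a long C10-C1 since bond breaking should outrun bond making at a tertiary carbon.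

What is the barrier? Gas-phase electronic energy is meant, measured from the starting minimum. The geometries and energies were computed with the neural network potential OrbMol v2. The calculation gives a 29.1 kcal/mol barrier. The blind guess of 29.0 kcal/mol for the barrier turned out 0.1 kcal/mol too low. The balance of the whole step is a reaction energy of 1.3 kcal/mol, between the two end minima. One initial conformer lies behind the barrier.

What do the bond orders look like at the saddle point? The bond orders are Wiberg values, by GFN2-xTB. The two bonds drawn as changing appear with C10-C1 with a bond order of 0.31 at the saddle and C2-O5 with a bond order of 0.26. In the product O5-C8 and C6-C2 are double bonds. The saddle point has O5-C8 with a bond order of 1.41 at the saddle point and C6-C2 with a bond order of 1.39. For the ring and the alkene unit, the same structure has C8-C1 with a bond order of 1.21, C1-C9 with a bond order of 1.23 and C10-C6 with a bond order of 1.51.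

And the distances? For the new bond, the calculation sets a C10-C1 distance of 1.57 Å in the path's last minimum beside C10-C1 of length 2.21 Å at the saddle point. The guess of 2.45 Å for C10-C1 turned out 0.24 Å too long. For the bond that breaks, the optimised structures have C2-O5 measuring 1.47 Å in the path's first minimum beside a C2-O5 length of 2.14 Å at the saddle point. The forecast of 2.35 Å for C2-O5 proved 0.21 Å too long. The potential approximates ωB97M-V in def2-TZVPD. One shift fitted to DFT on similar steps lowered the energy of the saddle point by three tenths of a kcal/mol. The drawing leaves out a hydrogen bond from a hydrogen on nitrogen to O5, present at all three points.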